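Look first at what sits on the reacting atoms, as you find them drawn. The azide `C=C[N:7]=[N+:1]=[N-:2]` carries a vinyl group on N7, and its chain of three nitrogens runs N7, N1, N2. The alkene `CC(=O)O[CH:6]=[C:9](C)C` has a hydrogen and an acetoxy group on C6, joined through the acetate's oxygen, and two methyl groups on C9. The whole step reads `C=C[N:7]=[N+:1]=[N-:2].CC(=O)O[CH:6]=[C:9](C)C>>C=C[N:7]1[N:1]=[N:2][C:9](C)(C)[C@@H:6]1OC(C)=O`. The step drawn here, read from left to right, is a 1,3-dipolar cycloaddition of an azide to an alkene.

Where do the formal charges stand at the start? N1 bears the plus charge, N2 bears the minus charge, and N7 bears neither. Both molecules are neutral overall, and you can see that C6 and C9 are the two ends of the double bond.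

Now, which atom finds which partner? Read the labels across the arrow and you have the answer. Two bonds form, each joining a nitrogen to a carbon. N7-C6 forms, tying the nitrogen with the vinyl group to the carbon with the acetoxy group. N2-C9 forms, tying the end nitrogen of the chain to the carbon with the two methyl groups.

What gives way in exchange? N7-N1 drops to a single bond, and C6-C9 drops to a single bond.

And what is new in the product? You now have a five-membered ring of N7, N1, N2, C9 and C6, with a double bond between N1 and N2 and formal charges gone from the drawing. N7 bears the vinyl group and two ring bonds, C9 bears N2 and its two methyl groups, and C6 bears N7, its hydrogen and the acetoxy group, with one configuration drawn at that carbon.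

Counted from the separated molecules; in this class two molecules meet at the saddle point; all at B3LYP-D3(BJ)/def2-SVP in the gas phase, the geometries and harmonic frequencies too. The energy that vibrations keep at absolute zero, the zero-point energy, differs between starting point and saddle point: that difference is added. This reaction's barrier: 13.2 kcal/mol in electronic energy, 14.2 kcal/mol with zero-point energy; the correction is +1.0 kcal/mol. 470 reactions counted for the class: a median correction of +1.1 kcal/mol, four in five between +0.9 kcal/mol and +1.4 kcal/mol. A margin of 0.3 kcal/mol around the electronic barrier plus 1.1 kcal/mol took in at least four in five of these reactions: keep it for a further reaction. Here: 14.3 kcal/mol by the sum, 14.2 kcal/mol by the calculation: 0.1 kcal/mol apart, inside the margin.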